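`C[N:3]=[N+:5]=[N-:7].NC(=O)[CH:4]=[CH2:8]>>C[N:3]1[N:5]=[N:7][C@H:4](C(N)=O)[CH2:8]1`

`Fc1c(F)c(F)c([N:3]=[N+:5]=[N-:7])c(F)c1F.NC(=O)[CH:4]=[CH2:8]>>NC(=O)[C@@H:4]1[N:7]=[N:5][N:3](c2c(F)c(F)c(F)c(F)c2F)[CH2:8]1`

The pair shown is made of two reactions of a single class: each time, from left to right as drawn, a 1,3-dipolar cycloaddition of an azide to an alkene.

Same in both: the alkene on the left, with its double bond between C4 and C8, the amide group on C4 and a methylene end at C8. Also the same is the azide chain N3, N5, N7, drawn with a positive formal charge on N5 and a negative one on N7. So the left-hand side of each member is two separate molecules, an azide and that alkene. The right-hand side of each is one molecule: a five-membered ring of N3, N5, N7, C4 and C8, with no formal charges left on it.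

New on the right: N3-C8 forms and N7-C4 forms, tying the two end atoms of the azide chain to the two alkene carbons. Gone from the left: two double bonds. N3-N5 drops to a single bond, and C8-C4 drops to a single bond. No bond breaks outright, so every atom of both partners ends up in the one product.

The one thing changed between the members is the group on N3. In the methyl member it is a methyl group. In the pentafluorophenyl member it is a six-membered carbon ring, joined to N3 through one ring carbon, with a fluorine on each of the other five. Either way the group stands directly on N3, an atom whose bonds change: on the left at the end of the azide chain, on the right as a member of the new ring, bonded to N5 and C8.

In the solvent model no structure is relaxed again: reactants and products stand as optimised in the gas phase; what is compared throughout is the electronic reaction energy at B3LYP-D3(BJ)/def2-SVP; either member's reaction energy is a difference between the separate, relaxed molecules of the two sides: right-hand side less left-hand side; two reaction energies within 1.0 kcal/mol of each other are too close to call; otherwise the more negative one is named as the lower.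

The methyl member has a reaction energy of -31.9 kcal/mol in the gas phase, the pentafluorophenyl member one of -29.9 kcal/mol; the methyl member's reaction energy is the lower of the two, by 2.0 kcal/mol.

In a conductor-like polarizable continuum model of acetonitrile the reaction energy of the methyl member is -29.8 kcal/mol and that of the pentafluorophenyl member -28.3 kcal/mol; the difference comes to 1.5 kcal/mol, and the lower value belongs to the methyl member.

Subtracting the methyl member's reaction energy from the pentafluorophenyl member's gives the energy of a formal exchange: the pentafluorophenyl member's reaction forwards, the methyl member's backwards.

As the medium changes, the methyl member's reaction energy shifts by +2.1 kcal/mol, the pentafluorophenyl member's by +1.6 kcal/mol; that takes the difference from +2.0 kcal/mol to +1.5 kcal/mol: a change of 0.5 kcal/mol.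

In this class, where 837 pairs of 758 reactions are counted, this change of medium shifts a reaction energy by 1.0 kcal/mol and the difference within a pair by 0.5 kcal/mol, median sizes; in eight pairs out of ten the difference changes by at most 1.3 kcal/mol; a lower member is named in the gas phase in 574 pairs; in the conductor-like model of acetonitrile that member stays lower in 505, gives way in 8, and the call is too close in 61; this pair was itself counted for the class.

Given a further pair from this class, estimate the difference in the conductor-like model of acetonitrile by the one in the gas phase; eight times out of ten the two lie within 1.3 kcal/mol; the ranking is kept in 505 of 574 ranked pairs; one reaction energy alone shifts by 1.0 kcal/mol in the median, at least double the 0.5 kcal/mol of a difference; what is measured is the change of medium, not the error of the continuum model.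

Held against that rule, this pair's difference changes by 0.5 kcal/mol, within the rule's 1.3 kcal/mol; the ranking is the same both times: the methyl member lies lower in the gas phase and in the conductor-like model of acetonitrile.

How often such an estimate holds was counted on some computed cases of the class; for further cases it may hold less often.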